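In `CC(C)(C)[C:8](=[O:9])[SiH3:6]>>CC(C)(C)[C:8][O:9][SiH3:6]`, Si6-O9 forms and Si6-C8 breaks: the silicon passes from C8 to O9. The reactant is a carbonyl compound with a silyl group on the carbonyl carbon: C8 carries a double bond to O9, a tert-butyl group and Si6. Si6 bears three hydrogens, and O9 has no partner other than C8. The quaternary carbon of the tert-butyl group is joined directly to C8 and carries three methyl groups. Si6 and O9 are both joined to C8 in the reactant, which places the two ends of the new bond on one and the same carbon. In the same step, C8-O9 drops to a single bond. The product is a carbene: C8 now bears two groups, the oxygen and the tert-butyl group, with no hydrogen on it, and O9 now bears the silyl group.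

As drawn, this reaction is a 1,2-shift of silicon from carbon to oxygen in an acylsilane; a card (a summary in numbers, counted over reactions of one class) of that class is counted over 48 such reactions that we have computed ourselves; all of them start from an acylsilane with three hydrogens or three methyl groups on silicon, or an acetylsilane with two hydrogens and a carbon group on silicon. All energies here are electronic, at ωB97M-V/def2-TZVP//B3LYP-D3(BJ)/def2-SVP in the gas phase, and a barrier is measured from the minimum at the reactant end of the path. Eight of ten barriers of the card lie between 27.7 kcal/mol and 30.5 kcal/mol; the median is 29.3 kcal/mol. Estimating each member by the median of all the others gives a mean absolute error of 0.9 kcal/mol, and 85% of the members come out within two kcal/mol. For this reaction, left out of the count, the card says 29.3 kcal/mol. For this reaction the calculation gives a barrier of 30.2 kcal/mol. Held against the range that eight in ten of the card's barriers fill, this barrier lies inside it. The estimate missed by 0.9 kcal/mol, too low; that is about as large as the card's mean error of 0.9 kcal/mol. At the saddle point, for Si6-O9 the card's middle eight tenths run from 1.81 Å to 1.89 Å, the card's estimate is 1.84 Å, the calculated length 1.80 Å; for Si6-C8 the card's middle eight tenths run from 2.04 Å to 2.09 Å, the card's estimate is 2.06 Å, the calculated length 2.10 Å.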